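`O=[C:2]=[CH:4]Cl.O=[C:6]=[CH:3]C(F)(F)F`

Which bonds have to be made, C4-C6 or C2-C3 or both, and what becomes of C4-C2 and C3-C6? Here is the reaction, with labels on the reacting atoms: `O=[C:2]=[CH:4]Cl.O=[C:6]=[CH:3]C(F)(F)F>>O=[C:2]1[C@H:4](Cl)[C:6](=O)[C@H:3]1C(F)(F)F`. The step drawn here, read from left to right, is a [2+2] cycloaddition of two ketenes to a cyclobutane-1,3-dione.

Start on the left, where you have two separate ketenes. One of them, `O=[C:2]=[CH:4]Cl`, has oxygen double-bonded to C2 and C2 double-bonded to C4, and C4 bears one hydrogen and one chlorine. The other, `O=[C:6]=[CH:3]C(F)(F)F`, has oxygen double-bonded to C6 and C6 double-bonded to C3, and C3 bears one hydrogen and the trifluoromethyl group. What stands on the right? A single molecule, `O=[C:2]1[C@H:4](Cl)[C:6](=O)[C@H:3]1C(F)(F)F`, with a ring of four carbon atoms, two of them carbonyl carbons. C4-C6 forms and C2-C3 forms: each new bond joins the carbonyl carbon of one ketene to the substituted end of the other. Does anything break? You will find no link between two atoms lost outright: C4-C2 drops to a single bond, and C3-C6 drops to a single bond. C3 and C4 share no bond; each is bonded to both C2 and C6.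

By reaction energy is meant the difference between the separate, relaxed molecules of the two sides; the energies are electronic, in the gas phase; both levels are run on one set of geometries, from B3LYP-D3(BJ)/def2-SVP. From B3LYP/def2-SVP to B3LYP-D3(BJ)/def2-SVP this step's reaction energy goes from -23.2 kcal/mol to -28.7 kcal/mol: the reaction energy shifts by -5.5 kcal/mol. Over 52 counted steps of this class, shifts run from -7.9 kcal/mol to -5.2 kcal/mol in eight cases of ten, with a median of -7.3 kcal/mol; this step, not one of those counted, lies inside that span. With a further step of this class in hand, take 7.3 kcal/mol off the value at B3LYP/def2-SVP, and the result estimates that step's reaction energy at B3LYP-D3(BJ)/def2-SVP, give or take 2.1 kcal/mol, as far as that span reaches from the median; what the margin covers is the shift's spread among the counted steps, not the error of either level. Applied to this step, the rule turns -23.2 kcal/mol into -30.5 kcal/mol (less 7.3 kcal/mol), against -28.7 kcal/mol at B3LYP-D3(BJ)/def2-SVP, 1.8 kcal/mol away, inside the margin.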